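Which bonds have to be made and broken between the labelled atoms in `c1ccc([C:2]#[N+:7][N-:8][CH:1]=[CH2:5])nc1>>c1ccc([C:2]2=[N:7][N:8]=[CH:1][CH2:5]2)nc1`, and what barrier does this step carry? The step drawn here, read from left to right, is a 1,5-electrocyclisation of an N-vinyl nitrile imine.

C2-C5 has to be made, and it is the one new bond of the step; no bond between the labelled atoms breaks. Three drawn bonds change their order. C2-N7 drops to a double bond, C1-C5 drops to a single bond, and N8-C1 rises to a double bond. N7-N8 is drawn as a single bond on both sides of the arrow.

The reactant is an open chain of five labelled atoms, running C5, C1, N8, N7, C2. C5 is a methylene end with two hydrogens, double-bonded to C1, and C1 bears one hydrogen; these two carbons form the vinyl group on N8. N8 carries a formal negative charge and is bonded to C1 and N7. N7 carries a formal positive charge and is triply bonded to C2. C2 bears no hydrogen. Its other substituent is a pyridine ring, attached through the ring carbon next to the pyridine nitrogen, and this six-membered ring is drawn the same on both sides. C5 and C2, the two ends of the chain, are the atoms that the new bond joins.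

In the product, C2-C5 closes a five-membered ring of C2, N7, N8, C1 and C5, with the two nitrogens adjacent, and the formal charges are gone. C2 bears the pyridine ring and a double bond to N7, C5 is a methylene group between C2 and C1, and C1 bears its one hydrogen and a double bond to N8.

Counted from the reactant at its lowest located minimum; in this class one molecule passes through the saddle point; all at B3LYP-D3(BJ)/def2-SVP in the gas phase, the geometries and harmonic frequencies too. Zero-point energy is what a molecule's vibrations keep at absolute zero; a barrier takes in its change from starting point to saddle point. A correction of -0.9 kcal/mol leads from 18.1 kcal/mol in electronic energy to 17.2 kcal/mol with zero-point energy. 99 reactions of the class are counted: their median correction is -0.7 kcal/mol, and four of five run from -0.8 kcal/mol to -0.5 kcal/mol. Taking 0.7 kcal/mol off the electronic barrier of each of these reactions gave the one with zero-point energy to within 0.2 kcal/mol in at least four cases in five: the margin to keep. What the median correction gives here, 17.4 kcal/mol, misses the computed 17.2 kcal/mol by 0.2 kcal/mol: inside the margin.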